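On seeing `[c:11]1(c(NC(c2ccc(C(C)(C)C)cc2)=O)c[c:5]2CCCCC[c:7]2[cH:6]1)[O:2][C:1](C)([CH:3]=[CH2:4])C>>C1[C:5]2=[C:7]([C@@H:6]([C:11](=[O:2])C(NC(=O)c3ccc(cc3)C(C)(C)C)=C2)[CH2:4][CH:3]=[C:1](C)C)CCCC1`, the forecaster thought the step should be costly, because the benzene ring of the reactant would be given up in the product.

In kind, the step is a Claisen shift of an allyl aryl ether.

In the reactant, O2 joins the ring carbon C11 to C1, and C1 carries two methyl groups and the vinyl unit of C3 and C4. C6 is the ring carbon next to C11, and it bears a hydrogen. In the product, C4-C6 is a new bond and C1-O2 is lost.

What should the methyl groups do to the cost? The forecaster reasoned that they would make C1 a tertiary centre. That centre should stabilise developing positive and radical character, so the carbon-oxygen bond should be weaker and should break early. The forecaster also expected part of the gain from the trisubstituted alkene of the product to be felt at the transition state. The forecaster concluded that both effects should lower the barrier.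

What should the transition state look like? The forecaster pictured an allyl-like fragment and a phenoxyl-like fragment held together. C1-O2 should be well stretched, past the value expected for a simple allyl ether. The forecaster reasoned that C4-C6 should be long, since bond making should fall behind bond breaking.

What is the barrier? The zero is the minimum at the start of the path, in gas-phase electronic energy, except where stated. The source of the energies and structures is a neural network potential named OrbMol v2. The climb comes out as a 30.6 kcal/mol barrier; the blind guess of 30.0 kcal/mol for the barrier lies 0.6 kcal/mol under the calculated value. For the step as a whole, the computation returns a 5.3 kcal/mol reaction energy from the first minimum to the last. The path started from a single starting conformer.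

Now the bonds. The Wiberg bond orders come from GFN2-xTB. In the product, O2-C11, C3-C1 and C7-C5 are double bonds, while C11-C6, C6-C7 and C4-C3 are single bonds. The new bond and the lost bond appear with a C4-C6 bond order of 0.31 in the transition state and a C1-O2 bond order of 0.27. Around O2 and the allyl unit stand an O2-C11 bond order of 1.42, a C3-C1 bond order of 1.40 and a C4-C3 bond order of 1.50. The ring bonds carry a C11-C6 bond order of 1.21, a C6-C7 bond order of 1.26 and a C7-C5 bond order of 1.50.

What of the length of the bond that is lost? The geometries set C1-O2 measuring 1.46 Å at the path's reactant end beside C1-O2 at 2.13 Å at the saddle. The guess of 2.32 Å for C1-O2 is 0.19 Å longer than the calculated value.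

And the length of the new bond? For this bond the optimised structures give C4-C6 of length 1.57 Å at the product end and C4-C6 measuring 2.19 Å at the saddle point. The forecast of 2.50 Å for C4-C6 is 0.31 Å longer than the calculated value. The potential was built to copy ωB97M-V in def2-TZVPD. To agree with DFT on like steps, the energy of the saddle point was lowered by three tenths of a kcal/mol.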